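For the step `[H]/N=[CH:2]\[C:6](N)=[CH:7]/N>>N=[C:2]=[C:6](N)[CH2:7]N`, how high is the barrier, and how far does the number differ from one level of theory to the next?

On the left, C2 carries the hydrogen H2 and a double bond to an imine nitrogen. Its neighbour C6 bears an amino group and a double bond to C7, and C7 bears one hydrogen and a second amino group. On the right, C2 stands between two double bonds, one to that nitrogen and one to C6. C6 keeps its amino group, and C7 now bears two hydrogens and its amino group. So H2 must pass from C2 to C7: C7-H2 forms, C2-H2 breaks, C6-C2 rises to a double bond and C6-C7 drops to a single bond. At the saddle point the reacting atoms C2, C6, C7 and H2 form a ring of four atoms.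

The saddle point and the minima on both sides were optimised at B3LYP-D3(BJ)/def2-SVP in the gas phase, and every other level here is a single point on those geometries. Two things are open. What does each of the other levels do to the barrier, and what does the energy of the whole step come to at each of them?

Barriers are counted from the minimum at the reactant end of the path; unless something else is named they are given in electronic energy, in the gas phase, at B3LYP-D3(BJ)/def2-SVP.

At B3LYP-D3(BJ)/def2-SVP, in electronic energy, the D3(BJ) dispersion term moves the barrier, counted from the minimum at the reactant end of the path, by 0.4 kcal/mol, which counts as about the same. Two levels remain, each with a functional and a basis set of its own. Going from B3LYP-D3(BJ)/def2-SVP to M06-2X/def2-TZVP//B3LYP-D3(BJ)/def2-SVP, in electronic energy in the gas phase, raises the barrier, counted from the minimum at the reactant end of the path, by 4.2 kcal/mol. For the last of the pair, going from B3LYP-D3(BJ)/def2-SVP to ωB97M-V/def2-TZVP//B3LYP-D3(BJ)/def2-SVP, in electronic energy in the gas phase, raises the barrier, counted from the minimum at the reactant end of the path, by 3.5 kcal/mol.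

What are the barriers themselves? The passage of H2 from C2 to C7 has a barrier in electronic energy above the minimum at the reactant end of the path at B3LYP-D3(BJ)/def2-SVP in the gas phase that comes to 74.6 kcal/mol. The first of the single points, on the same saddle point, gives a barrier in electronic energy above the minimum at the reactant end of the path at B3LYP/def2-SVP//B3LYP-D3(BJ)/def2-SVP in the gas phase that comes to 74.3 kcal/mol. The second gives a barrier in electronic energy above the minimum at the reactant end of the path at M06-2X/def2-TZVP//B3LYP-D3(BJ)/def2-SVP in the gas phase that comes to 78.8 kcal/mol. The third gives a barrier in electronic energy above the minimum at the reactant end of the path at ωB97M-V/def2-TZVP//B3LYP-D3(BJ)/def2-SVP in the gas phase that comes to 78.1 kcal/mol.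

What then separates `[H]/N=C\C(N)=C/N` from `N=C=C(N)CN`? The optimised minima stand apart by a reaction energy of 17.2 kcal/mol in electronic energy between the minima at the two ends of the path at B3LYP-D3(BJ)/def2-SVP in the gas phase. The first single point on those minima yields a reaction energy of 16.6 kcal/mol in electronic energy between the minima at the two ends of the path at B3LYP/def2-SVP//B3LYP-D3(BJ)/def2-SVP in the gas phase. The second yields a reaction energy of 14.5 kcal/mol in electronic energy between the minima at the two ends of the path at M06-2X/def2-TZVP//B3LYP-D3(BJ)/def2-SVP in the gas phase. The third yields a reaction energy of 14.6 kcal/mol in electronic energy between the minima at the two ends of the path at ωB97M-V/def2-TZVP//B3LYP-D3(BJ)/def2-SVP in the gas phase.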